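Question: in the rearrangement drawn below, which atoms of the ether linkage, the oxygen or the methylene carbon beside it, change their charge most on the way to the transition state?

`CC/[CH:8]=[CH:9]/[O:6][CH2:5]/[CH:1]=[CH:7]/C>>CC[C@@H:8]([C@@H:7](C)[CH:1]=[CH2:5])[CH:9]=[O:6]`

Answer. The reactant is an open-chain ether: the oxygen joins a butenyl group through its methylene carbon to a vinylic carbon of a butenyl chain. The product is an aldehyde with a terminal vinyl group. C8-C7 forms and O6-C5 breaks, and the reacting atoms make a ring of six atoms, a boat, at the transition state.

The IAO charges on the labelled atoms, at B3LYP-D3(BJ)/def2-SVP, in e, each at the reactant end of the path, at the transition state and at the product end: C8 -0.23, -0.18, -0.15; C9 0.05, 0.15, 0.27; O6 -0.33, -0.43, -0.37; C5 -0.04, -0.14, -0.30; C1 -0.16, -0.17, -0.12; C7 -0.12, -0.06, -0.08.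

C5 is the methylene carbon of the reactant, bonded to the ether oxygen O6 and to the alkene carbon C1, and among the labelled atoms C5 and O6 have become more negative on the way to the transition state, by 0.10 e and 0.10 e, more than any other. In the product C5 is the terminal carbon of the vinyl group and O6 is the oxygen of the aldehyde group.

Of the whole shift in charge on the labelled atoms about half lies before the transition state.

Again reactant end, transition state, product end of the path: the Wiberg orders (IAO basis, at B3LYP-D3(BJ)/def2-SVP) of the bonds that change: C8-C7 0.00, 0.28, 0.95; O6-C5 0.94, 0.33, 0.00; C9-O6 1.07, 1.46, 1.93; C5-C1 1.02, 1.47, 1.98; C8-C9 1.82, 1.46, 0.98; C1-C7 1.92, 1.47, 1.01.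

O6-C5 is the ether bond on the allyl side, and C8-C7 joins the two alkene carbons that each bear an alkyl group, ethyl on C8 and methyl on C7; among the bonds that form or break the one furthest along at the transition state is O6-C5, which breaks, at 65% of its change in bond order; the one least far along is C8-C7, which forms, at 29%.

A synchronicity of 1 would mean that the bonds that form or break (C8-C7 and O6-C5) have all gone through the same share of their change in bond order at the transition state; it is 0.62, and the bonds that only change their order are not counted in it.

Added up over the changing bonds that end at one atom, the Wiberg orders at the reactant end of the path, at the transition state and at the product end come to: C5 (O6-C5 and C5-C1): 1.96, 1.80, 1.98, lowest at the transition state; O6 (O6-C5 and C9-O6): 2.01, 1.79, 1.93, lowest at the transition state.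

For the passage of the ether through the six-membered boat at the transition state the calculation gives a 37.0 kcal/mol barrier in electronic energy above the reactant at its lowest located minimum at ωB97M-V/def2-TZVP//B3LYP-D3(BJ)/def2-SVP in the gas phase.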